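`C[C:6]([CH3:2])=[C:7](C)[C:5](C1CCCC1)=[O:3]`

Start with what you can read off the drawing. C5 carries the carbonyl oxygen O3 and a cyclopentyl ring. Its neighbour C7 bears one methyl group and is double-bonded to C6. C6 bears two methyl groups, and one of them is C2 with its hydrogen H2. Here is the step: `C[C:6]([CH3:2])=[C:7](C)[C:5](C1CCCC1)=[O:3]>>C[C:6](=[CH2:2])/[C:7](C)=[C:5](/C1CCCC1)[OH:3]`. Which bonds change? H2-C2 breaks and H2-O3 forms. C2-C6 rises to a double bond, C6-C7 drops to a single bond, C7-C5 rises to a double bond, and C5-O3 drops to a single bond. As drawn, from left to right, this step is a [1,5] sigmatropic shift of hydrogen from a methyl group, cis to the carbonyl group, to the oxygen of an enone or enal, giving a dienol.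

What should that cost? The forecaster reasoned that the step trades a carbonyl pi bond and a carbon-hydrogen bond for a carbon-carbon pi bond and an oxygen-hydrogen bond. That exchange should be uphill, as for any ketone going to its enol. The conjugated diene of the product should win back part of the loss. The forecaster judged that the methyl groups and the cyclopentyl ring, pressing on each other, would raise the reactant and soften the climb. For the saddle point, the forecaster reasoned that the hydrogen would have to bridge two well separated atoms while the carbonyl pi system was disrupted. The alkene should hold the methyl group near the oxygen, yet no strong acceleration was expected.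

Now you need a convention for the count. The setting, unless another is named: electronic energy, ωB97M-V/def2-TZVP//B3LYP-D3(BJ)/def2-SVP, the gas phase, with a barrier measured from the reactant at its lowest located minimum.

How high is the saddle point? The calculation gives a barrier of 29.6 kcal/mol at ωB97M-V/def2-TZVP//B3LYP-D3(BJ)/def2-SVP in the gas phase, in electronic energy, above the reactant at its lowest located minimum. The blind forecast of 39.0 kcal/mol for the barrier in electronic energy above the reactant at its lowest located minimum at ωB97M-V/def2-TZVP//B3LYP-D3(BJ)/def2-SVP in the gas phase lies 9.4 kcal/mol over the calculated value.

That figure is bare electronic energy. Zero-point energy is the vibrational energy that a molecule keeps even at absolute zero. Include it and you have a barrier of 26.6 kcal/mol at ωB97M-V/def2-TZVP//B3LYP-D3(BJ)/def2-SVP in the gas phase, in electronic energy with zero-point energy, above the reactant at its lowest located minimum. Enthalpy brings a barrier of 26.0 kcal/mol at ωB97M-V/def2-TZVP//B3LYP-D3(BJ)/def2-SVP in the gas phase, in enthalpy, above the reactant at its lowest located minimum. Free energy brings a barrier of 27.2 kcal/mol at ωB97M-V/def2-TZVP//B3LYP-D3(BJ)/def2-SVP in the gas phase, in free energy (harmonic, 1 atm), above the reactant at its lowest located minimum. Treat the low modes after Grimme and you read a barrier of 27.0 kcal/mol at ωB97M-V/def2-TZVP//B3LYP-D3(BJ)/def2-SVP in the gas phase, in free energy (low modes after Grimme, 1 atm), above the reactant at its lowest located minimum. Change the standard state as well and you arrive at a barrier of 27.0 kcal/mol at ωB97M-V/def2-TZVP//B3LYP-D3(BJ)/def2-SVP in the gas phase, in free energy (low modes after Grimme, 1 M), above the reactant at its lowest located minimum.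

From where do you count? The minimum at the reactant end of the path is a starting point of its own. Counted from there, the calculation has a barrier of 29.7 kcal/mol at ωB97M-V/def2-TZVP//B3LYP-D3(BJ)/def2-SVP in the gas phase, in electronic energy, above the minimum at the reactant end of the path.

And where does the step lead? The path ends with a 9.9 kcal/mol reaction energy at ωB97M-V/def2-TZVP//B3LYP-D3(BJ)/def2-SVP in the gas phase, in electronic energy, between the minima at the two ends of the path. Next comes an 11.0 kcal/mol reaction energy at B3LYP-D3(BJ)/def2-SVP in the gas phase, in electronic energy, between the minima at the two ends of the path. The dienol then stands at a 9.8 kcal/mol reaction energy at ωB97M-V/def2-TZVP//B3LYP-D3(BJ)/def2-SVP in the gas phase, in electronic energy, between the reactant and the product, each at its lowest located minimum. The blind forecast of 12.0 kcal/mol for the reaction energy in electronic energy between the reactant and the product, each at its lowest located minimum at ωB97M-V/def2-TZVP//B3LYP-D3(BJ)/def2-SVP in the gas phase lies 2.2 kcal/mol over the calculated value.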